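`CC(=O)O[C:4]([CH:7]=[CH2:5])=[CH2:3].O=C[C:1](F)=[CH2:2]`

On the left of the drawing, C4 carries an acetate ester through its oxygen. C4 is also bonded to the methylene end C3 and to C7, and C7 is doubly bonded to the methylene end C5. In the partner, C1 carries a fluorine and a formyl group, and C2 is a bare methylene end. The step as drawn: `CC(=O)O[C:4]([CH:7]=[CH2:5])=[CH2:3].O=C[C:1](F)=[CH2:2]>>CC(=O)O[C:4]1=[CH:7][CH2:5][C@:1](F)(C=O)[CH2:2][CH2:3]1`. Reading across, C5-C1 forms and C3-C2 forms. C7-C4 rises to a double bond, while C5-C7, C4-C3 and C1-C2 each drop to a single bond. The product is a six-membered ring with the acetate ester on C4 and the fluorine and formyl group on C1. The step drawn here, read from left to right, is a Diels-Alder reaction.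

The saddle point and the minima on both sides were optimised at B3LYP-D3(BJ)/def2-SVP, and every other level here is a single point on those structures. This saddle point is exo, and its reacting atoms form a ring of six atoms. How high is the barrier, how much energy does the whole step release, and how far do those two numbers shift from level to level? The setting, unless another is named: electronic energy, B3LYP-D3(BJ)/def2-SVP, the gas phase, with a barrier measured from the separated molecules. For this step the calculation gives an 8.5 kcal/mol barrier above the separated molecules, in electronic energy at B3LYP-D3(BJ)/def2-SVP in the gas phase. The overall change is a reaction energy that comes to -48.0 kcal/mol between the separate, relaxed molecules of the two sides, in electronic energy at B3LYP-D3(BJ)/def2-SVP in the gas phase.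

Take the basis sets first, keeping the functional of the optimisation. The first single point brings a 7.7 kcal/mol barrier above the separated molecules, in electronic energy at B3LYP-D3(BJ)/6-31G(d)//B3LYP-D3(BJ)/def2-SVP in the gas phase. For the overall change it has a reaction energy that comes to -48.3 kcal/mol between the separate, relaxed molecules of the two sides, in electronic energy at B3LYP-D3(BJ)/6-31G(d)//B3LYP-D3(BJ)/def2-SVP in the gas phase. In electronic energy in the gas phase, the change from B3LYP-D3(BJ)/def2-SVP to B3LYP-D3(BJ)/6-31G(d)//B3LYP-D3(BJ)/def2-SVP moves the barrier, counted from the separated molecules, by 0.8 kcal/mol: the two values count as about the same. The second single point yields an 11.8 kcal/mol barrier above the separated molecules, in electronic energy at B3LYP-D3(BJ)/def2-TZVP//B3LYP-D3(BJ)/def2-SVP in the gas phase. Its overall change is a reaction energy that comes to -41.4 kcal/mol between the separate, relaxed molecules of the two sides, in electronic energy at B3LYP-D3(BJ)/def2-TZVP//B3LYP-D3(BJ)/def2-SVP in the gas phase. In electronic energy in the gas phase, the change from B3LYP-D3(BJ)/def2-SVP to B3LYP-D3(BJ)/def2-TZVP//B3LYP-D3(BJ)/def2-SVP raises the barrier, counted from the separated molecules, by 3.3 kcal/mol.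

What happens to the same saddle point under three other functionals, each on the basis set of that last single point? The first of them yields a 9.0 kcal/mol barrier above the separated molecules, in electronic energy at PBE0-D3(BJ)/def2-TZVP//B3LYP-D3(BJ)/def2-SVP in the gas phase. The step then has a reaction energy that comes to -52.6 kcal/mol between the separate, relaxed molecules of the two sides, in electronic energy at PBE0-D3(BJ)/def2-TZVP//B3LYP-D3(BJ)/def2-SVP in the gas phase. In electronic energy in the gas phase, the change from B3LYP-D3(BJ)/def2-SVP to PBE0-D3(BJ)/def2-TZVP//B3LYP-D3(BJ)/def2-SVP moves the barrier, counted from the separated molecules, by 0.5 kcal/mol: the two values count as about the same. The second one brings a 16.1 kcal/mol barrier above the separated molecules, in electronic energy at ωB97M-V/def2-TZVP//B3LYP-D3(BJ)/def2-SVP in the gas phase. Beside that barrier stands a reaction energy that comes to -50.1 kcal/mol between the separate, relaxed molecules of the two sides, in electronic energy at ωB97M-V/def2-TZVP//B3LYP-D3(BJ)/def2-SVP in the gas phase. In electronic energy in the gas phase, the change from B3LYP-D3(BJ)/def2-SVP to ωB97M-V/def2-TZVP//B3LYP-D3(BJ)/def2-SVP raises the barrier, counted from the separated molecules, by 7.6 kcal/mol. The third one computes a 16.0 kcal/mol barrier above the separated molecules, in electronic energy at ωB97X-D/def2-TZVP//B3LYP-D3(BJ)/def2-SVP in the gas phase. With it comes a reaction energy that comes to -49.0 kcal/mol between the separate, relaxed molecules of the two sides, in electronic energy at ωB97X-D/def2-TZVP//B3LYP-D3(BJ)/def2-SVP in the gas phase. In electronic energy in the gas phase, the change from B3LYP-D3(BJ)/def2-SVP to ωB97X-D/def2-TZVP//B3LYP-D3(BJ)/def2-SVP raises the barrier, counted from the separated molecules, by 7.5 kcal/mol.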